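`N#CC[N:9]=[N+:6]=[N-:5].COC(=O)C[C:7]#[CH:8]>>COC(=O)C[c:7]1[n:5][n:6][n:9](CC#N)[cH:8]1`

`COC[N:9]=[N+:6]=[N-:5].COC(=O)C[C:7]#[CH:8]>>COC[n:9]1[n:6][n:5][c:7](CC(=O)OC)[cH:8]1`

Each of the two reactions drawn here, read from left to right, is a 1,3-dipolar cycloaddition of an azide to an alkyne.

The single change between the two structures is the group on N9: the cyanomethyl member carries a cyanomethyl group there, and the methoxymethyl member carries a methoxymethyl group. In each group a methylene carbon is bonded directly to N9; that carbon bears a cyano group in the cyanomethyl member and a methoxy group in the methoxymethyl member. Each azide is an unbranched chain of three nitrogen atoms, N9, N6 and N5, with the formal positive charge on N6 and the formal negative charge on N5. The alkyne partner is the same in both members. It is a methyl ester in which a methylene carbon links the ester group to the alkyne carbon C7, while C8 is the terminal alkyne carbon and bears a hydrogen. In both members two bonds form, N9-C8 and N5-C7, and no bond breaks. The changed group therefore stands directly on N9, an atom that receives a new bond. The new bonds close a ring of five atoms: N9, N6, N5, C7 and C8. Each product is a triazole in which N9 bears the changed group, C8 keeps its hydrogen, and C7 bears the methylene carbon of the ester side chain.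

No lower barrier is named where the two lie within 1.0 kcal/mol; either member's barrier starts from the separated molecules; the barriers are given in electronic energy, all of them at B3LYP-D3(BJ)/def2-SVP; both media use one set of geometries, optimised in the gas phase.

For the cyanomethyl member the barrier in the gas phase is 13.4 kcal/mol, for the methoxymethyl member it is 11.8 kcal/mol; the methoxymethyl member's is the lower by 1.6 kcal/mol.

The cyanomethyl member's barrier stands at 15.8 kcal/mol and the methoxymethyl member's at 14.9 kcal/mol in a conductor-like polarizable continuum model of acetonitrile; the gap, 0.9 kcal/mol, is too close to call.

With the change of medium the cyanomethyl member's barrier moves by +2.4 kcal/mol and the methoxymethyl member's by +3.1 kcal/mol; taken as the methoxymethyl member's barrier less the cyanomethyl member's, the gap is -1.6 kcal/mol in the gas phase and -0.9 kcal/mol in the conductor-like model of acetonitrile, a move of 0.7 kcal/mol.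

Over 510 counted pairs, made of 385 reactions of this class, a gap moves by 0.3 kcal/mol in the median where a barrier moves by 1.9 kcal/mol (sizes alone), and by 0.9 kcal/mol or less in eight pairs of ten; where the gap is called in the gas phase, in 267 pairs, the order holds in the conductor-like model of acetonitrile in 222, turns in none and is too close to call in 45; this pair is among those counted.

Turning to a further pair of the class, the gap in the conductor-like model of acetonitrile is estimated as the gap in the gas phase, plus or minus 0.9 kcal/mol in eight cases of ten; a single barrier is another matter: its median move, 1.9 kcal/mol, is at least twice the gap's, 0.3 kcal/mol; the 0.9 kcal/mol comes from the spread of the gaps' moves and says nothing of the error of the continuum model.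

The gap of this pair moves by 0.7 kcal/mol, which lies within the 0.9 kcal/mol that covers eight cases of ten; the order of the two is called in the gas phase and too close to call in the conductor-like model of acetonitrile.

How often such an estimate holds was counted on some computed cases of the class; for further cases it may hold less often.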